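Which bonds change when this small ring, with a trimethylsilyloxy group on one carbon and a methyl group on another, opens?

Let us begin with the groups at the reacting atoms, reading them from the step as drawn: `C[Si](C)(C)O[C:6]1=[CH:1][C@H:5](C)[O:3]1>>C[Si](C)(C)O[C:6](/[CH:1]=[CH:5]/C)=[O:3]`.

The step drawn here, read from left to right, is a four-electron ring opening of a 2H-oxete.

In the reactant, C6 bears the trimethylsilyloxy group, C1 bears one hydrogen, and C5 bears one hydrogen and the methyl group. C5 is the stereocentre of the reactant. The reactant is a four-membered ring of one oxygen and three carbons. O3 bridges C5 and C6, and C6-C1 is drawn as a double bond.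

The product is an open-chain trimethylsilyl ester. C6 is its carbonyl carbon, double-bonded to O3 and single-bonded to the oxygen of the silyl group. C1 and C5 share the carbon-carbon double bond, and the methyl group on C5 stands trans to C6 across it.

O3-C5 breaks, and the ring is lost with it. No pair of atoms is newly bonded on the product side. O3-C6 rises to a double bond, C1-C5 rises to a double bond, and C6-C1 drops to a single bond.

The geometries come from B3LYP-D3(BJ)/def2-SVP and stay the same at both levels; each reaction energy is taken between the reactant and the product, each at its lowest located minimum; the energies are electronic, in the gas phase.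

For this step the calculation gives a reaction energy of -40.3 kcal/mol at B3LYP-D3(BJ)/def2-SVP and of -41.4 kcal/mol at B3LYP-D3(BJ)/def2-TZVP, a shift of -1.1 kcal/mol.

Among the 319 steps counted for this class, the median shift is -0.9 kcal/mol, with eight of ten between -1.8 kcal/mol and -0.1 kcal/mol; this step, one of those counted, lies inside that span.

For a further step in this class, its reaction energy at B3LYP-D3(BJ)/def2-SVP less 0.9 kcal/mol stands for the one at B3LYP-D3(BJ)/def2-TZVP, allowing 0.9 kcal/mol, that span's farthest reach from its median; the margin is on the shift between the two levels alone, not on how accurate either level is.

Worked on this step, -40.3 kcal/mol less 0.9 kcal/mol makes -41.2 kcal/mol; the value computed at B3LYP-D3(BJ)/def2-TZVP is -41.4 kcal/mol; the difference, 0.2 kcal/mol, is inside the margin.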